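In `[N-:2]=[N+:9]=[N:7][C:8](=O)[C:3]1(c2ccoc2)CC1`, C3 has four carbon neighbours and no hydrogen: the carbonyl carbon C8, the two methylene carbons of its own ring, and a carbon of a furan ring. That furan carbon has no bond to the furan oxygen. Besides C3, C8 carries the carbonyl oxygen and N7. N7 is the inner end of a chain of three nitrogen atoms, N7, N9 and N2, in which N9 bears a formal positive charge and the terminal N2 a formal negative charge. The molecule holds two rings, a three-membered carbocycle and a five-membered furan ring, and they are linked by a single bond. With labels on the reacting atoms, the reactant is `O=[C:8]([N:7]=[N+:9]=[N-:2])[C:3]1(c2ccoc2)CC1`, and the whole change is `O=[C:8]([N:7]=[N+:9]=[N-:2])[C:3]1(c2ccoc2)CC1>>[N:2]#[N:9].O=[C:8]=[N:7][C:3]1(c2ccoc2)CC1`.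

The nitrogen chain comes apart at its inner link: N7-N9 breaks, and N9 and N2 leave as `[N:2]#[N:9]`, where N9-N2 is a triple bond. N7 stays on the organic fragment. At the other side of N7, C3-C8 breaks and C3-N7 forms in the same step, so C3 changes its partner from carbon to nitrogen. C8-N7 rises to a double bond. C8 keeps its oxygen and now has two neighbours, the oxygen and N7, with a double bond to each. The organic product is `O=[C:8]=[N:7][C:3]1(c2ccoc2)CC1`, an isocyanate group on the ring carbon C3. In it, C3 is bonded to N7 and still carries the furan ring and the two methylene carbons. Both rings come through the reaction intact, and the furan ring stays on C3 by the same bond as in the reactant. The carbonyl oxygen stays on C8 throughout.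

As drawn, this reaction is a Curtius rearrangement; a card of that class is counted over 58 such reactions that we have computed ourselves, each with a path that joins its two ends; all of them start from an acyl azide in which a tertiary carbon shifts (Curtius). Energies are electronic energies at ωB97M-V/def2-TZVP//B3LYP-D3(BJ)/def2-SVP in the gas phase; a barrier counts from the minimum at the reactant end of the path. From 28.1 kcal/mol to 31.1 kcal/mol run the middle eight tenths of the card's barriers; the median of all is 29.3 kcal/mol. As an estimate for a member left out, the median of the others has a mean absolute error of 1.0 kcal/mol; for 95% of the members it lies within two kcal/mol. Left out in its turn, this reaction is given 29.3 kcal/mol. The calculation gives a barrier of 30.9 kcal/mol. Among the card's barriers this one lies inside the span that holds eight of ten. The estimate is 1.6 kcal/mol too low; this miss is larger than the card's mean error, 1.0 kcal/mol. At the saddle point, for C3-N7 eight of ten of the card's reactions have 2.16 Å to 2.27 Å, the card estimates 2.23 Å, and the calculation gives 2.18 Å; for C3-C8 eight of ten of the card's reactions have 1.57 Å to 1.67 Å, the card estimates 1.63 Å, and the calculation gives 1.58 Å; for N7-N9 eight of ten of the card's reactions have 1.77 Å to 1.81 Å, the card estimates 1.79 Å, and the calculation gives 1.77 Å. The saddle point is early, judged by how far the bond changes have come.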